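The question: for the step `CC(C)/[CH:8]=[S+:1]/[O-:4].Fc1cccc([C:7]#[CH:6])c1>>CC(C)[C@H:8]1[S:1][O:4][C:7](c2cccc(F)c2)=[CH:6]1`, what does a change of level do to the barrier, and how high is the barrier at each level?

At the saddle point the reacting atoms form a ring of five atoms: C8, S1, O4, C7 and C6. Reading the drawn structures, C8 carries an isopropyl group and one hydrogen and is double-bonded to S1, and S1 carries O4. The formal charges are plus on S1 and minus on O4. In the alkyne, C7 bears the meta-fluorophenyl group and C6 bears a hydrogen. Two bonds form, C8-C6 and O4-C7. C8-S1 drops to a single bond in the same step. C6-C7, a triple bond in the alkyne, is a double bond in the product. As drawn, from left to right, this step is a 1,3-dipolar cycloaddition of a sulfine (a thiocarbonyl oxide) to an alkyne.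

The saddle point and the minima on both sides were optimised at B3LYP-D3(BJ)/def2-SVP, and each other level named below is a single point on those structures. The level is B3LYP-D3(BJ)/def2-SVP in the gas phase and the energies are given in electronic energy, unless something else is named; a barrier is counted from the separated molecules. What does going from the geometry's own level to each of the other three do to the barrier?

Take first the level that keeps the basis set of the geometry's own level: in electronic energy in the gas phase, the change from B3LYP-D3(BJ)/def2-SVP to B3LYP/def2-SVP//B3LYP-D3(BJ)/def2-SVP raises the barrier, counted from the separated molecules, by 7.7 kcal/mol. Next comes a level with a different functional and a different basis set: in electronic energy in the gas phase, the change from B3LYP-D3(BJ)/def2-SVP to M06-2X/def2-TZVP//B3LYP-D3(BJ)/def2-SVP raises the barrier, counted from the separated molecules, by 10.8 kcal/mol. The remaining level differs in both as well: in electronic energy in the gas phase, the change from B3LYP-D3(BJ)/def2-SVP to ωB97X-D/6-311+G(d,p)//B3LYP-D3(BJ)/def2-SVP raises the barrier, counted from the separated molecules, by 8.1 kcal/mol.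

How high, then, is the barrier at each level? In the same order of levels, with the geometry's own level at the head, on the geometries optimised at B3LYP-D3(BJ)/def2-SVP, the saddle point's and those of the minima on both sides, the barrier in electronic energy above the separated molecules in the gas phase comes to 9.8 kcal/mol at B3LYP-D3(BJ)/def2-SVP, 17.5 kcal/mol at B3LYP/def2-SVP, 20.6 kcal/mol at M06-2X/def2-TZVP and 17.9 kcal/mol at ωB97X-D/6-311+G(d,p).

What lies between the two sides of the drawn equation, at the same four levels? The step has a -67.3 kcal/mol reaction energy in electronic energy between the separate, relaxed molecules of the two sides at B3LYP-D3(BJ)/def2-SVP in the gas phase. Then stands a -59.0 kcal/mol reaction energy in electronic energy between the separate, relaxed molecules of the two sides at B3LYP/def2-SVP//B3LYP-D3(BJ)/def2-SVP in the gas phase. Next comes a -53.8 kcal/mol reaction energy in electronic energy between the separate, relaxed molecules of the two sides at M06-2X/def2-TZVP//B3LYP-D3(BJ)/def2-SVP in the gas phase. The last of the four is a -61.7 kcal/mol reaction energy in electronic energy between the separate, relaxed molecules of the two sides at ωB97X-D/6-311+G(d,p)//B3LYP-D3(BJ)/def2-SVP in the gas phase.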